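Look at the groups on the reacting atoms. In `COc1ccc(C[C:3]#[CH:6])cc1`, what sits on the two ends of the triple bond? C3 carries a methylene group, and that methylene leads to a benzene ring with a methoxy group para to it; C6 carries one hydrogen. The partner, `[N-:5]=[N+:7]=[O:1]`, is a chain of three atoms with nothing else on it: N5 at one end with a formal negative charge, N7 in the middle with a formal positive charge, O1 at the other end. Here is the step as drawn: `[N-:5]=[N+:7]=[O:1].COc1ccc(C[C:3]#[CH:6])cc1>>COc1ccc(C[c:3]2[o:1][n:7][n:5][cH:6]2)cc1`. The step drawn here, read from left to right, is a 1,3-dipolar cycloaddition of nitrous oxide to an alkyne.

What do you get on the right? The product `COc1ccc(C[c:3]2[cH:6][n:5][n:7][o:1]2)cc1` holds a five-membered ring. Go round it and you meet O1, N7, N5, C6 and C3. Which bonds are new? Two: O1-C3 forms, and N5-C6 forms. Which are gone? None of the drawn connections breaks. On the left C3-C6 is a triple bond; on the right it is a ring bond. The formal charges you saw on N5 and N7 are absent from the drawing of the product. You find the methylene group on C3, beside O1, and the hydrogen on C6, beside N5.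

The comparison is of electronic energies in the gas phase; by reaction energy is meant the difference between the separate, relaxed molecules of the two sides; the two levels differ in how the energy is computed, not in the structures: the geometries are those of B3LYP-D3(BJ)/def2-SVP. The reaction energy of this step is -44.6 kcal/mol at M06-2X/def2-TZVP, -48.0 kcal/mol at ωB97M-V/def2-TZVP: a shift of -3.4 kcal/mol. Among the 56 steps counted for this class, shifts run from -3.9 kcal/mol to -3.1 kcal/mol in eight cases of ten, with a median of -3.4 kcal/mol; among those counted, this step lies inside that span. On a further step of the class, take 3.4 kcal/mol off the value at M06-2X/def2-TZVP, and the result estimates that step's reaction energy at ωB97M-V/def2-TZVP, usually to within 0.5 kcal/mol, that span's farthest reach from its median; such a margin covers the move from one level to the other and says nothing of the error left at the second. Worked on this step, -44.6 kcal/mol less 3.4 kcal/mol makes -48.0 kcal/mol: the value at ωB97M-V/def2-TZVP, to the tenth.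

How often such an estimate holds was counted on some computed cases of the class; for further cases it may hold less often.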